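Notes to self on `[CH2:4]=[S+:9][O-:5].C/[CH:8]=[CH:2]\c1ccncc1>>C[C@@H:8]1[O:5][S:9][CH2:4][C@@H:2]1c1ccncc1`: two bonds have to form, C4-C2 and O5-C8, and both are new links between the two partners. C4-S9 is drawn double on the left and drops to a single bond in the product. C2-C8 is the alkene double bond, and it drops to a single bond as well. No connection between atoms is lost as drawn: C4 stays on S9, S9 stays on O5, and C2 stays on C8.

Now the partners, atom by atom. The sulfur partner is a chain of three heavy atoms, C4, S9 and O5. C4 is a methylene end, double-bonded to S9. S9 bears a formal plus charge, and O5, singly bonded to it, bears a formal minus charge. So the two ends of the chain are C4 and O5, and those are the atoms that take up new bonds. The alkene partner has two double-bonded carbons, C2 and C8, each carrying one hydrogen. C8 bears the methyl group. C2 bears the pyridine ring, joined through the ring carbon opposite the nitrogen. As drawn, the methyl group and the pyridine ring stand cis on the double bond.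

Match the ends: C4 goes to C2, the carbon with the pyridine ring, and O5 goes to C8, the carbon with the methyl group. That pairing closes a ring of five atoms in the product, running C8, O5, S9, C4, C2 and back to C8. S9 now sits between O5 and C4, and the product as drawn holds no formal charges. C4-C2 and O5-C8 both form in the same step. At the saddle point the reacting atoms form a ring of five atoms, and the shape of the transition state is endo. How high is the barrier of this step?

Each number in a solvent rests on single points at the gas-phase geometries, in electronic energy at B3LYP-D3(BJ)/def2-SVP, and is set against the gas phase; the barrier is counted from the complex of the two partners; up to 0.5 kcal/mol counts as about the same. The calculation arrives at a barrier of 17.9 kcal/mol in the gas phase for this step. The conductor-like model lowers the barrier by 0.1 kcal/mol in acetonitrile and lowers it by 0.1 kcal/mol in toluene: both count as about the same as in the gas phase. SMD lowers the barrier by 0.6 kcal/mol in acetonitrile and lowers it by 0.5 kcal/mol in toluene: the second counts as about the same as in the gas phase. For each solvent the two continuum models, the conductor-like one and SMD, give barriers within 0.5 kcal/mol of each other. By charge is meant the IAO charge. The labelled atoms are the methylene carbon C4, S9 and O5 of the sulfur partner and the alkene carbons C2 and C8, and at them C4-C2 and O5-C8 form while C4-S9 and C2-C8 each drop to a single bond. At the transition state the labelled atoms bear 0.53 e less charge, signs aside, than at the reactant end of the path. In every 100 steps computed alike whose labelled atoms bear over 0.10 e less charge, signs aside, at the transition state, acetonitrile in the conductor-like model lowers the barrier in 31, raises it in 34 and leaves it about the same in 35: this step belongs to the 35 with about the same barrier; in SMD acetonitrile lowers this step's barrier. With the geometries unchanged, a better level, ωB97M-V/def2-TZVP, gives this step a gas-phase barrier of 25.1 kcal/mol.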